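`O=[C:5]([N:9]=[N+:8]=[N-:4])[C:1]1(c2ccccc2F)CCC1`

Which bonds have to be made and broken here? C1-N9 has to form, while C1-C5 and N9-N8 have to break, and you can read all three off the reaction as drawn: `O=[C:5]([N:9]=[N+:8]=[N-:4])[C:1]1(c2ccccc2F)CCC1>>[N:4]#[N:8].O=[C:5]=[N:9][C:1]1(c2ccccc2F)CCC1`. As drawn, from left to right, this step is a Curtius rearrangement.

What stands on the left? A single molecule, an acyl azide. Its carbonyl carbon, C5, carries the oxygen by a double bond and has two further neighbours, C1 and N9. From there runs a chain of three nitrogens, N9, N8 and N4, with a formal plus charge on N8 and a formal minus charge on N4. What sits on C1? Besides C5, it carries a fluorophenyl group, whose fluorine stands on the ring position next to the point of attachment, and two methylene groups of its own ring. That ring is a cyclobutane, four carbons in all.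

And on the right? Two molecules. One is dinitrogen, made up of N4 and N8, and you find N8-N4 drawn double on the left and triple on the right. The other is an isocyanate, in which C5 stands between the oxygen and N9, with a double bond to each. What has changed at N9? On the left its neighbours are C5 and N8; on the right they are C5 and C1. C5-N9 rises to a double bond. And at C1? The bond to C5 is gone, and N9 stands in its place. Both products are drawn with no formal charges.

A reaction energy is the difference between the separate, relaxed molecules of the two sides; the energies are electronic, in the gas phase; the geometries come from B3LYP-D3(BJ)/def2-SVP and stay the same at both levels. For this step the calculation gives a reaction energy of -47.6 kcal/mol at B3LYP/def2-SVP and of -43.9 kcal/mol at B3LYP-D3(BJ)/def2-SVP; that is a shift of +3.7 kcal/mol. For this class (224 counted steps), the same change of level shifts the reaction energy by +3.2 kcal/mol in the median, by +2.4 kcal/mol to +3.8 kcal/mol in eight of ten; this step, one of those counted, lies inside that span. Given a further step of the class, the class's rule gives that step's reaction energy at B3LYP-D3(BJ)/def2-SVP as the one at B3LYP/def2-SVP plus 3.2 kcal/mol; 0.8 kcal/mol is the margin, as far as that span reaches from the median; the margin tells how well the one level can stand in for the other in this class, not how accurate either is. For this step the rule yields -47.6 kcal/mol plus 3.2 kcal/mol, that is -44.4 kcal/mol, against -43.9 kcal/mol at B3LYP-D3(BJ)/def2-SVP, 0.5 kcal/mol away, inside the margin. For steps of this kind the more reliable ωB97M-V/def2-TZVP puts the reaction energy about 9 kcal/mol lower than B3LYP-D3(BJ)/def2-SVP does, which would make it about -53 kcal/mol for this step.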